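We begin at the bond that forms and the bond that breaks: `[Pd+:1](<-[P:5](C(C)(C)C)(C(C)(C)C)C)([c:6]1c2N=C(S)OC(C)(C)c2cc(-c2ccc(c(c2)F)C#N)c1)<-[OH:3][B-:4]1(OCCO1)[c:2]1ccc(cc1)F>>[Pd:1]([c:6]1c2c(C(OC(S)=N2)(C)C)cc(-c2ccc(C#N)c(F)c2)c1)(<-[P:5](C(C)(C)C)(C(C)(C)C)C)([c:2]1ccc(cc1)F)<-[OH:3][B:4]1OCCO1`

C2 leaves B4 for Pd1. The step is an aryl transfer from boron to palladium (a transmetalation). The drawing leaves it out, but C2 bridges B4 and Pd1 from the start. Around Pd1 we also read the aryl ring at C6, the hydroxyl oxygen O3 of the boronate and the phosphine at P5. P5 belongs to di-tert-butylmethylphosphine. On B4 we find O3, C2 of the fluorophenyl ring and both oxygens of the glycol ring. The drawing puts the positive charge on Pd1 and the negative charge on B4. Structures and energies rest on the neural network potential OrbMol v2.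

The forecaster read Pd1 as a cationic, T-shaped centre whose third site was already filled by the boronate hydroxyl, and judged that little reorganisation was needed, with no ligand having to leave. The electron-poor metal, the forecaster reasoned, pulled on a carbon-boron bond already weakened by the negative charge on boron, while the glycol ring oxygens donated into the emerging neutral boron. The para fluorine was taken to cut the nucleophilicity of the migrating carbon only a little. The main cost, in this thinking, lay in seating that carbon opposite a strong donor beneath crowding tert-butyl groups, and charge neutralisation inside the complex seemed to offset it, pointing to a low barrier. The forecaster pictured a fairly synchronous saddle point, with the forming bond a little beyond its final length and the breaking bond well stretched.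

Counting starts at the first minimum, with gas-phase electronic energy. The calculation finds a saddle point 11.9 kcal/mol above the start. The barrier comes from a single initial conformer. The forecast of 10.5 kcal/mol for the barrier came out 1.4 kcal/mol too low. The potential imitates ωB97M-V/def2-TZVPD. The end minus the start is 0.9 kcal/mol, too little to call one the lower.

What does the forming bond do along the path? Pd1-C2 runs from 2.35 Å in the starting form to 2.15 Å at the top of the barrier and to 2.04 Å in the final form. The forecast of 2.22 Å for the forming bond at the saddle point lay 0.07 Å too long. And the breaking bond? C2-B4 is 1.64 Å in the starting form and 2.03 Å at the top of the barrier. On the breaking bond at the transition state the forecaster offered 1.87 Å, which is 0.16 Å too short. At the top of the barrier the four atoms on Pd1 pair off, C2 across from P5 and O3 across from C6. What happens at boron? The sum of the three oxygen-boron-oxygen angles at B4 moves from 325° through 343° at the top of the barrier to 360°. B4-O3 measures 1.45 Å at the top of the barrier, against 1.55 Å in the starting form and 1.39 Å in the final form. The angle C2-Pd1-O3 passes from 69° through 80° at the top of the barrier to 89°. And the aryl group that stays on the metal? Pd1-C6 is 1.97 Å at all three points. No further arrangement of the groups round palladium was computed.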